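`c1coc([C:4]#[N+:7][CH-:10][C:5]2=[C:6]([CH3:9])CCC2)c1`

The bonds to be made and broken are H9-C4 and H9-C9, in the reaction `c1coc([C:4]#[N+:7][CH-:10][C:5]2=[C:6]([CH3:9])CCC2)c1>>c1coc(/[CH:4]=[N:7]/[CH:10]=[C:5]2/CCC[C:6]2=[CH2:9])c1`. The step drawn here, read from left to right, is a [1,6] shift of hydrogen from a methyl group, cis to the dipole on the far carbon of the vinyl group, to the nitrile carbon of a C-vinyl nitrile ylide, giving a 2-azatriene.

What is the starting molecule? Its nitrile carbon C4 carries a furan ring through the ring carbon next to oxygen and is triply bonded to N7, which bears the formal positive charge. N7 is joined to C10, a carbon with one hydrogen and the formal negative charge. C10 is bonded to C5, and C5 and C6 are the double-bonded pair of a five-membered all-carbon ring. C6 carries the methyl carbon C9.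

Where does the hydrogen go? H9 passes from C9 to C4: H9-C9 breaks and H9-C4 forms. C4 then carries the former H9 and the furan ring, and its link to N7 is drawn as a double bond.

Which carbon-carbon bonds are redrawn? C9-C6 rises to a double bond, and C9 is a methylene end on the ring. C6-C5 drops to a single bond. C5-C10 rises to a double bond.

What charges remain on N7 and C10? As drawn, both atoms are neutral in the product.

The barriers told here are electronic energies, all at B3LYP-D3(BJ)/def2-SVP; every structure stays as optimised in the gas phase; a solvent model changes the energy alone; each barrier stands above the reactant at its lowest located minimum. From the gas phase to a conductor-like polarizable continuum model of acetonitrile this step's barrier goes from 14.8 kcal/mol to 16.1 kcal/mol; that makes a shift of +1.3 kcal/mol. Across the 166 steps counted in this class, this change of medium moves the barrier by +1.2 kcal/mol in the median; +0.8 kcal/mol to +1.5 kcal/mol covers eight of ten steps; this step does not belong to those counted and lies within that span. When a further step of the class is taken up, its barrier in the gas phase plus 1.2 kcal/mol stands for the one in the conductor-like model of acetonitrile; the margin on that is 0.4 kcal/mol, the farthest that the span runs from its median; that margin is on the change of medium alone. This step's barrier by the rule is 14.8 kcal/mol plus 1.2 kcal/mol, which is 16.0 kcal/mol, while the conductor-like model of acetonitrile gives 16.1 kcal/mol, a distance of 0.1 kcal/mol, inside the margin; the barrier in the gas phase, left as it is, lies 1.3 kcal/mol from the value computed in the conductor-like model of acetonitrile.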